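Which bonds change in this step, and what do its two sides look like as drawn?

Start with the groups at the reacting atoms, in the step as drawn: `COCC[CH2:5][C:8](C)(C)[S@:3](C)=[O:2]>>COCC[CH:5]=[C:8](C)C.C[S:3][OH:2]`. The step drawn here, read from left to right, is a sulfoxide syn elimination.

On the left stands a single molecule, `COCC[CH2:5][C:8](C)(C)[S@:3](C)=[O:2]`. Its sulfur S3 carries a methyl group and O2, and it is bonded to C8, a quaternary carbon that also bears two methyl groups. Next to C8 stands C5, a methylene carbon that carries H5 and a second hydrogen, and from C5 a chain of two further methylene groups runs to a methoxy group. On the right stand two molecules: the alkene `COCCC=C(C)C` and methanesulfenic acid `CSO`.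

O2-H5 is the new bond, and O2 is a hydroxyl oxygen on S3 on the product side. Two bonds are gone: C5-H5 and C8-S3. H5 is the one hydrogen that changes partner, bonded to C5 on the left and to O2 on the right. C5-C8 rises to a double bond. The sulfur-oxygen bond, drawn double on the left, is drawn single on the right. With C8-S3 gone, S3 and O2 lie in the second molecule of the right side, while C5 and C8 are the two alkene carbons of the first.

Each reaction energy is the difference between the separate, relaxed molecules of the two sides: what the product side has, less what the reactant side has; throughout this class one molecule becomes two; energies, geometries and harmonic frequencies alike come from B3LYP-D3(BJ)/def2-SVP, gas phase; 298.15 K, every species an ideal gas at 1 atm; the entropy term means minus the temperature times the entropy of the product side less that of the reactant side, so lost entropy shows as a plus. This step's reaction energy is 14.3 kcal/mol in electronic energy and -3.9 kcal/mol in free energy: a correction of -18.2 kcal/mol. The entropy term alone comes to -15.7 kcal/mol: two molecules move and turn freely where one did, and what was vibration is now free motion; beside the entropy term stands -2.5 kcal/mol of zero-point energy and thermal enthalpy. Whatever the class, over 8,900 computed steps in which one molecule becomes two, the largest with 27 non-hydrogen atoms, the median correction is -15.2 kcal/mol, four in five from -17.1 kcal/mol to -13.4 kcal/mol; for a similar step of a class not counted here the rule by the count of molecules says: take 15.2 kcal/mol off its electronic reaction energy; margin 1.9 kcal/mol. That margin comes from the steps counted, most of which lose a small molecule, and does not hold for every class: many steps that split a molecule take off about 18 kcal/mol. Counting this class alone, 127 steps give a median correction of -15.7 kcal/mol, four in five between -17.3 kcal/mol and -14.5 kcal/mol; the step told here stands under that range. Knowing the class sharpens the estimate: take 15.7 kcal/mol off the electronic reaction energy of a further step to reach the one in free energy, margin 1.6 kcal/mol, and at least four in five of the counted corrections lie that near the median; a margin here is on the correction alone, not on the reaction energy's own accuracy. Worked on this step, the rule by the count of molecules gives -0.9 kcal/mol; the calculation has -3.9 kcal/mol; the two lie 3.0 kcal/mol apart, outside the count's margin of 1.9 kcal/mol. The class's rule on this step: 14.3 kcal/mol less 15.7 kcal/mol gives -1.4 kcal/mol, which lies 2.5 kcal/mol from the computed -3.9 kcal/mol, outside the class's margin of 1.6 kcal/mol; on this step the class's rule is the closer of the two.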